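The bonds to be made and broken stand in `Fc1c(F)c(F)c([C@@H:8]([O:9][CH:2]=[CH2:7])[CH:4]=[CH2:1])c(F)c1F>>Fc1c(F)c(F)c(/[CH:8]=[CH:4]\[CH2:1][CH2:7][CH:2]=[O:9])c(F)c1F`: C7-C1 forms and O9-C8 breaks. C8 carries the pentafluorophenyl group in both structures, and in the reactant it also holds O9 and C4. The drawing shows changes beside these two. C2-O9 rises to a double bond, and C8-C4 rises to a double bond. C7-C2 and C4-C1 each drop to a single bond. The step drawn here, read from left to right, is a Claisen-type [3,3]-sigmatropic rearrangement of an allyl vinyl or allyl aryl ether, sulfide or amine. At the saddle point the reacting atoms form a ring of six atoms, C1, C4, C8, O9, C2 and C7, in a boat shape.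

How high does that saddle point lie? Which kind of energy stands behind the word barrier, and from which starting point is the barrier counted? Each of these questions has to be settled before a figure means anything.

The setting, unless another is named: electronic energy, ωB97M-V/def2-TZVP//B3LYP-D3(BJ)/def2-SVP, the gas phase, with a barrier measured from the reactant at its lowest located minimum. In this setting the calculation finds a barrier of 39.3 kcal/mol in electronic energy above the reactant at its lowest located minimum at ωB97M-V/def2-TZVP//B3LYP-D3(BJ)/def2-SVP in the gas phase. The zero-point term enters next, and the saddle point stands at a barrier of 37.6 kcal/mol in electronic energy with zero-point energy above the reactant at its lowest located minimum at ωB97M-V/def2-TZVP//B3LYP-D3(BJ)/def2-SVP in the gas phase. Enthalpy comes after it, with a barrier of 37.4 kcal/mol in enthalpy above the reactant at its lowest located minimum at ωB97M-V/def2-TZVP//B3LYP-D3(BJ)/def2-SVP in the gas phase.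

The next quantity is the one that enters the rate constant of a step: the reversible work of carrying the starting state to the saddle point at fixed temperature and pressure. The harmonic treatment gives a barrier of 37.9 kcal/mol in free energy (harmonic, 1 atm) above the reactant at its lowest located minimum at ωB97M-V/def2-TZVP//B3LYP-D3(BJ)/def2-SVP in the gas phase. Expressed as a shift, the barrier, counted from the reactant at its lowest located minimum, falls by 1.4 kcal/mol when free energy (harmonic, 1 atm) takes the place of electronic energy at B3LYP-D3(BJ)/def2-SVP in the gas phase. The treatment of low modes is the next choice, and with it the calculation arrives at a barrier of 37.9 kcal/mol in free energy (low modes after Grimme, 1 atm) above the reactant at its lowest located minimum at ωB97M-V/def2-TZVP//B3LYP-D3(BJ)/def2-SVP in the gas phase. The standard state is the remaining choice of this kind. The harmonic treatment then yields a barrier of 37.9 kcal/mol in free energy (harmonic, 1 M) above the reactant at its lowest located minimum at ωB97M-V/def2-TZVP//B3LYP-D3(BJ)/def2-SVP in the gas phase. The treatment of low modes then yields a barrier of 37.9 kcal/mol in free energy (low modes after Grimme, 1 M) above the reactant at its lowest located minimum at ωB97M-V/def2-TZVP//B3LYP-D3(BJ)/def2-SVP in the gas phase.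

So far the count has begun at the reactant in its lowest minimum. The minimum at the reactant end of the path is a starting point of its own, and counted from there the saddle point stands at a barrier of 35.3 kcal/mol in electronic energy above the minimum at the reactant end of the path at ωB97M-V/def2-TZVP//B3LYP-D3(BJ)/def2-SVP in the gas phase.

Where does the step lead? The path ends in a -22.0 kcal/mol reaction energy in electronic energy between the minima at the two ends of the path at ωB97M-V/def2-TZVP//B3LYP-D3(BJ)/def2-SVP in the gas phase. The step also carries a -22.2 kcal/mol reaction energy in electronic energy between the minima at the two ends of the path at B3LYP-D3(BJ)/def2-SVP in the gas phase.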